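`O=[CH:6][NH:8][CH2:9][C:2]#[CH:1]`

Three bonds carry this step: C1-H6 forms, while C6-H6 breaks and N8-C9 breaks. The reactant is `C#CCNC=O`, drawn with labels as `O=[CH:6][NH:8][CH2:9][C:2]#[CH:1]`. It is a formamide whose nitrogen N8 bears a methylene carbon, C9, and C9 is bonded to the inner alkyne carbon C2, with C1 as the terminal alkyne carbon. The formyl hydrogen H6 sits on the carbonyl carbon C6. The products are `C=C=C` and `N=C=O`.

Counting round the reacting atoms gives H6, C6, N8, C9, C2 and C1, so the saddle point has a ring of six atoms. The rest of the drawing has to adjust as well. C9-C2 rises to a double bond, C2-C1 drops to a double bond, and C6-N8 rises to a double bond.

What is open from the drawing alone? Where does H6 sit between its two carbons at the saddle point? How stretched is the bond between N8 and C9 there? And has the hydrogen transfer come as far as the carbon-nitrogen cleavage?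

For reference, the reactant has C6-H6 at 1.10 Å in the reactant as the data set optimised it and N8-C9 at 1.45 Å. For the saddle point the calculation gives 1.19 Å for C1-H6 and 1.53 Å for C6-H6 and 1.79 Å for N8-C9 at the transition state. The new bond to hydrogen has its final value in C1-H6 at 1.08 Å in the products as the data set optimised them together.

Distances of different kinds of bond are awkward to set against each other, and bond orders do that job; the charges are IAO charges and the bond orders are of Wiberg's kind, in the IAO basis, at B3LYP-D3(BJ)/def2-SVP on the data set's geometries. On how far each has come: C1-H6 stands at 71% of its change in bond order at the transition state, and N8-C9 stands at 42% of its change in bond order. The old bond to hydrogen is described the same way: C6-H6 stands at 71% of its change in bond order. Setting the hydrogen transfer against the cleavage, at the transition state, C1-H6 is further along than N8-C9. The calculation also finds that the three forming and breaking bonds have made 61% of their change in bond order on average at the transition state, and this is a late transition state.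

Does H6 carry charge as it changes carbons? The calculation gives H6 with a charge of 0.09 e in the reactant as the data set optimised it and H6 with a charge of 0.09 e at the transition state.

Now the cost of reaching this six-membered arrangement. A word on conventions: energies are given in electronic energy with zero-point energy at ωB97X-D3/def2-TZVP in the gas phase, unless something else is named, and a barrier is counted from the reactant as the data set optimised it. The energies at ωB97X-D3/def2-TZVP are those of the data set of Grambow, Pattanaik and Green; the set checked that the motion of the imaginary mode fits the bonds that change and reports no path followed down from the saddle point; bond orders, charges and any energy named at B3LYP-D3(BJ)/def2-SVP are ours, on the data set's geometries. How high is the climb? The calculation gives a barrier of 63.4 kcal/mol in electronic energy with zero-point energy at ωB97X-D3/def2-TZVP in the gas phase (above the reactant as the data set optimised it). How do the two sides compare? The calculation gives a reaction energy of -4.3 kcal/mol in electronic energy with zero-point energy at ωB97X-D3/def2-TZVP in the gas phase (between the two sides as the data set optimised them). For the way back, the calculation gives a 67.7 kcal/mol reverse barrier in electronic energy with zero-point energy at ωB97X-D3/def2-TZVP in the gas phase (above the products as the data set optimised them together, as one complex).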